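Exam question: by what path does `[CH2:9]=[CH:3][CH2:7][S:6][C:5](=[CH2:1])c1ccc(C(=O)OC)cc1` pass over into `C=CCCC(=S)c1ccc(C(=O)OC)cc1`, and how high is the barrier on the way?

In the reactant, C5 carries three partners: the aryl ring with the methyl ester group para to C5, the sulfur S6, and a double bond to the methylene end C1. On its other side S6 carries the allyl chain: C7 is joined to C3, and C3 is double-bonded to the terminal C9. In the product, C5 carries the same aryl ring, a double bond to S6, and C1, which is now joined to C9; C3 is now double-bonded to the terminal C7. C1-C9 forms and S6-C7 breaks. C5-S6 and C7-C3 each rise to a double bond, while C1-C5 and C3-C9 each drop to a single bond. In the transition state, C1, C5, S6, C7, C3 and C9 form a ring of six atoms in a chair shape.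

The forecaster reasoned that this was a pericyclic shift with a single transition state and no intermediate, and it concluded that the path would run in one stage. The forecaster reasoned that sulfur was large and polarizable and that S6-C7 was weak. It expected this bond to loosen ahead of C1-C9, and it thought the electron-poor aryl group on C5 would favour the same sequence. The forecaster judged that both changes would share one transition state near the midpoint of the path; it reasoned that the rearrangement would be symmetric in type. The forecaster argued that a chair transition state should cost less here than in the oxygen analog because the breaking bond would be weaker.

Now to the path itself. What follows is electronic energy at B3LYP-D3(BJ)/def2-SVP in the gas phase wherever nothing else is named, with each barrier counted from the minimum at the reactant end of the path. The bond orders are of Wiberg's kind, in the IAO basis and the charges are IAO charges. The blind forecast that the path would run in one stage holds: the path runs in one stage.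

Two distances carry the account on the way up: C1-C9, the bond that forms, and S6-C7, the bond that breaks. 23% into the stretch of the path in which the bonds change, the electronic energy at B3LYP-D3(BJ)/def2-SVP in the gas phase stands at 12.7 kcal/mol above the minimum at the reactant end of the path; C1-C9 is 2.43 Å long (bond order 0.15), S6-C7 is 2.03 Å long (0.80).

Next comes the top of the climb. The transition state comes at 46% of the stretch of the path in which the bonds change. The blind forecast that the transition state would be central holds: judged by how far the bond changes have come, the transition state is central. The climb to that point comes to a barrier of 18.9 kcal/mol in electronic energy above the minimum at the reactant end of the path at B3LYP-D3(BJ)/def2-SVP in the gas phase. Beside it stands a barrier of 25.6 kcal/mol in electronic energy above the minimum at the reactant end of the path at ωB97M-V/def2-TZVP//B3LYP-D3(BJ)/def2-SVP in the gas phase. As for the height, the blind forecast of 26.0 kcal/mol for the barrier in electronic energy above the minimum at the reactant end of the path at B3LYP-D3(BJ)/def2-SVP in the gas phase lies 7.1 kcal/mol over the calculated value.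

Now the sequence of the two main bond changes. C1-C9 is half changed at 48% of the stretch of the path in which the bonds change; S6-C7 is half changed at 48% of that stretch. S6-C7 and C1-C9 are about equally far along at the transition state. The blind forecast that S6-C7 would change before C1-C9 along the path stays open: the calculation does not settle it.

On the far side of the top, the eye goes back to the same two bonds. 73% into the stretch of the path in which the bonds change, the electronic energy at B3LYP-D3(BJ)/def2-SVP in the gas phase stands at 7.5 kcal/mol above the minimum at the reactant end of the path; C1-C9 is 1.66 Å long (bond order 0.87), S6-C7 is 2.52 Å long (0.17).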